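`COC(=O)[CH:1]1[CH:6]=[CH:5][CH:2]=[CH:4]1>>COC(=O)[C:1]1=[CH:6][CH:5]=[CH:2][CH2:4]1`

`c1ccc([CH:1]2[CH:6]=[CH:5][CH:2]=[CH:4]2)cc1>>c1ccc([C:1]2=[CH:6][CH:5]=[CH:2][CH2:4]2)cc1`

Taken from left to right as drawn, each of the two reactions is a [1,5]-sigmatropic hydrogen shift.

The one change between the two structures is the group on C1: the methoxycarbonyl member bears a methoxycarbonyl group there, bonded through its carbonyl carbon, and the phenyl member bears a phenyl group, bonded through a carbon of its benzene ring. Each left-hand side is a five-membered carbon ring with two double bonds and one saturated ring carbon, and each right-hand side is an isomer with the same ring size. On the left-hand side, C1 is that saturated carbon, holding H1 and the group, and the double bonds are C6-C5 and C2-C4. On the right-hand side, C4 is the saturated carbon, a methylene end holding the former H1, and C1 holds the group as a doubly bonded ring carbon. In both members the H1-C4 bond is new and the H1-C1 bond is gone. C1-C6 rises to a double bond, and C5-C2 rises to a double bond. C6-C5 drops to a single bond, and C2-C4 drops to a single bond. The group therefore sits directly on an atom whose bonds change, on each side. Counted from C1, C4 and C6 lie one ring bond away, C5 and C2 two.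

Both reaction energies are defined alike: the difference between the reactant and the product, each at its lowest located minimum, with the left-hand side subtracted; which member has the lower, that is the more negative, reaction energy is said only for differences above 1.0 kcal/mol; reactants and products keep the structures optimised at B3LYP-D3(BJ)/def2-SVP, at whichever level their energy is computed; gas phase and electronic energy are common to the four reaction energies.

Taken at M06-2X/def2-TZVP, the reaction energy is -6.8 kcal/mol in the methoxycarbonyl member's case and -6.0 kcal/mol in the phenyl member's; the two differ by 0.8 kcal/mol: too close to call.

For the reaction energy at ωB97M-V/def2-TZVP the calculation returns -6.4 kcal/mol for the methoxycarbonyl member and -5.0 kcal/mol for the phenyl member, so that the methoxycarbonyl member lies 1.4 kcal/mol lower.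

The difference, the phenyl member's reaction energy less the methoxycarbonyl member's, is what a formal exchange would cost or give: the phenyl member's reaction forwards together with the methoxycarbonyl member's backwards.

The step from M06-2X/def2-TZVP to ωB97M-V/def2-TZVP changes the reaction energy of the methoxycarbonyl member by +0.4 kcal/mol and that of the phenyl member by +1.0 kcal/mol; the difference was +0.8 kcal/mol and becomes +1.4 kcal/mol: a change of 0.6 kcal/mol.

For 146 counted pairs from 105 reactions of the class, this change of level shifts a reaction energy by 0.6 kcal/mol and the difference within a pair by 0.2 kcal/mol, median sizes; in eight pairs out of ten the difference changes by at most 0.6 kcal/mol; for the 65 pairs that can be ranked at M06-2X/def2-TZVP, the ranking at ωB97M-V/def2-TZVP is the same in 63, reversed in none and too close to call in 2; this pair is one of the pairs counted for the class.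

For one more pair from the class, take the difference as it stands at M06-2X/def2-TZVP and use that value at ωB97M-V/def2-TZVP: eight pairs out of ten stay within 0.6 kcal/mol; of the 65 ranked pairs the ranking survives in 63; a difference changes by 0.2 kcal/mol in the median, a reaction energy on its own shifts by 0.6 kcal/mol: at least twice as much; whether either level is right in itself, these counts do not say.

This pair's own difference changes by 0.6 kcal/mol between the two settings, within the rule's 0.6 kcal/mol; at M06-2X/def2-TZVP no lower member can be named, while at ωB97M-V/def2-TZVP the methoxycarbonyl member lies lower.

How often such an estimate holds was counted on some computed cases of the class; for further cases it may hold less often.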